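What sits on the reacting atoms? In `C=C[C:4]#[N+:2][O-:9]` the carbon C4 carries a vinyl group and is joined to N2, which bears the oxygen O9. In `C[C:5](C)=[CH:3]C=O` the carbon C5 carries two methyl groups, and its neighbour C3 carries the aldehyde group and one hydrogen. The product `C=CC1=NO[C@@H](C=O)C1(C)C` holds a ring of five atoms as drawn.

Which bonds must change? C4-C5 forms and O9-C3 forms. The whole change reads `C=C[C:4]#[N+:2][O-:9].C[C:5](C)=[CH:3]C=O>>C=C[C:4]1=[N:2][O:9][C@@H:3](C=O)[C:5]1(C)C`.

How high should the climb be? The forecaster reasoned that the new carbon-carbon bond has to be made at a carbon already carrying two methyl groups, and it reasoned that this would push the barrier above that of an unhindered addition of this kind. It thought that the aldehyde's help would be partly wasted in this orientation. The vinyl group was expected to lend the transition state some stabilisation.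

How much energy should be set free? The forecaster reasoned that trading two pi bonds for two sigma bonds would release a great deal. It expected the lost conjugation of the aldehyde and the new quaternary carbon to take something away from that.

A convention is needed before any energy: the level is ωB97M-V/def2-TZVP//B3LYP-D3(BJ)/def2-SVP in the gas phase and the energies are given in electronic energy, unless something else is named; a barrier is counted from the separated molecules. For the saddle point, whose reacting atoms form a ring of five, the calculation finds a barrier of 16.6 kcal/mol in electronic energy above the separated molecules at ωB97M-V/def2-TZVP//B3LYP-D3(BJ)/def2-SVP in the gas phase. On the height of the climb: the blind forecast of 15.0 kcal/mol for the barrier in electronic energy above the separated molecules at ωB97M-V/def2-TZVP//B3LYP-D3(BJ)/def2-SVP in the gas phase came out 1.6 kcal/mol too low, which counts as a hit. The product side closes with a -44.1 kcal/mol reaction energy in electronic energy between the separate, relaxed molecules of the two sides at ωB97M-V/def2-TZVP//B3LYP-D3(BJ)/def2-SVP in the gas phase. The blind forecast of -40.0 kcal/mol for the reaction energy in electronic energy between the separate, relaxed molecules of the two sides at ωB97M-V/def2-TZVP//B3LYP-D3(BJ)/def2-SVP in the gas phase came out 4.1 kcal/mol too high.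

What does the kind of energy do to the same saddle point? With vibrations included, going from electronic energy to electronic energy with zero-point energy at B3LYP-D3(BJ)/def2-SVP in the gas phase raises the barrier, counted from the separated molecules, by 1.1 kcal/mol. Next, going from electronic energy to enthalpy at B3LYP-D3(BJ)/def2-SVP in the gas phase moves the barrier, counted from the separated molecules, by 0.4 kcal/mol, which counts as about the same. The free energy of activation is the difference in free energy between the transition state and the chosen starting point, with thermal and entropic terms included. In that kind the computed value is a barrier of 30.5 kcal/mol in free energy (harmonic, 1 atm) above the separated molecules at ωB97M-V/def2-TZVP//B3LYP-D3(BJ)/def2-SVP in the gas phase. Another treatment of the soft vibrations yields a barrier of 31.2 kcal/mol in free energy (low modes after Grimme, 1 atm) above the separated molecules at ωB97M-V/def2-TZVP//B3LYP-D3(BJ)/def2-SVP in the gas phase. A change of standard state leads to a barrier of 28.6 kcal/mol in free energy (harmonic, 1 M) above the separated molecules at ωB97M-V/def2-TZVP//B3LYP-D3(BJ)/def2-SVP in the gas phase.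

From where is the barrier counted? The two molecules can meet in a complex, and from there the optimised structures give a barrier of 23.8 kcal/mol in electronic energy above the complex of the two partners at ωB97M-V/def2-TZVP//B3LYP-D3(BJ)/def2-SVP in the gas phase.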